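Which bonds have to be made and which broken in `[BH3-:5][NH3+:7].c1ccc(/[CH:1]=[N:4]/c2ccco2)cc1>>[BH2:5][NH2:7].c1ccc([CH2:1][NH:4]c2ccco2)cc1`, and what does the calculation say about the barrier of this step?

As drawn, from left to right, this step is a transfer of two hydrogens from an amine borane to an imine.

Two bonds have to be made, H7-N4 and H5-C1, and two have to be broken, H7-N7 and B5-H5. Start with the amine borane, `[BH3-:5][NH3+:7]`. Its boron, B5, bears three hydrogens, its nitrogen, N7, bears three as well, and a single bond joins the two atoms. As drawn, B5 carries a formal negative charge and N7 a formal positive charge. H5 is one of the hydrogens on B5, and H7 is one of those on N7.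

The other reactant is the imine `[CH:1](=[N:4]\c1ccco1)/c1ccccc1`. Its double bond joins C1 to N4. C1 bears one hydrogen and a benzene ring. N4 bears a furan ring and no hydrogen. The furan ring has five atoms, four carbons and one oxygen. N4 is joined to the ring carbon next to that oxygen.

So H7 passes from N7 to N4, and H5 passes from B5 to C1, while C1-N4 drops to a single bond in the same step. In the new amine, `c1ccc([CH2:1][NH:4]c2ccco2)cc1`, C1 now bears two hydrogens and the benzene ring, and N4 bears one hydrogen and the furan ring. The other product, `[BH2:5][NH2:7]`, has B5 still joined to N7, two hydrogens on each of these atoms, and no formal charge drawn on either. Both rings stand unchanged on the two sides of the arrow.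

Counted from the separated molecules: electronic energies, gas phase, geometries from B3LYP-D3(BJ)/def2-SVP throughout. 15.0 kcal/mol at B3LYP/def2-SVP, 7.8 kcal/mol at B3LYP-D3(BJ)/def2-SVP: this step's barrier moves by -7.2 kcal/mol between the two. For that change the class's median is -7.4 kcal/mol over 52 steps computed alike; eight of ten lie between -8.0 kcal/mol and -6.5 kcal/mol; this step lies inside that span. For a next step of this class computed alike: add the class's median to the barrier at B3LYP/def2-SVP and allow for 0.9 kcal/mol: in eight of ten or more of these steps the sum lay that near the barrier at B3LYP-D3(BJ)/def2-SVP. For this step too the sum came within the allowance: 7.6 kcal/mol, 0.2 kcal/mol from its barrier at B3LYP-D3(BJ)/def2-SVP; with nothing added the two barriers lie 7.2 kcal/mol apart; this step is one of the 52 steps counted.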